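Which bonds have to be made and broken in `C=[CH:7]/[C:2](=[CH:9]/N)[NH2:6]>>C=[CH:7][CH:9](N)[C-:2]=[NH2+:6]`? You have to make C9-C7 and break C2-C7. What is called its class here: steps of two public data sets, computed anew, whose bonds form, break and change in order between the same elements and in the same pattern as this one's.

What are you looking at on the left of the arrow? It is an open chain of four carbons, a diene with two amino groups on it, and you will find no ring in it. Take the atoms one at a time. C2 carries no hydrogen: it has a single bond to the nitrogen N6, a single bond to C7 and a double bond to C9. C9 bears one hydrogen and an unlabelled amino group. N6 is the nitrogen of the other amino group, with two hydrogens of its own. C7 bears one hydrogen and is the inner carbon of a vinyl group, whose methylene end carries no label.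

What happens to that vinyl group? It stands on C2 in the reactant and on C9 in the product, and its own double bond is drawn the same on both sides. C2-C7 breaks and C9-C7 forms. Meanwhile C9-C2 drops to a single bond and N6-C2 rises to a double bond. Do any hydrogens change places? You can count them on both sides: each atom keeps its own. At the saddle point, C2, C7 and C9 form a three-membered ring, and N6-C2 lies outside that ring.

What is new in the product? C9 now has four single bonds, to its hydrogen, its amino group, the vinyl group and C2. C2 is left with N6 and C9 as its only neighbours and is drawn with a formal negative charge, while N6 is drawn with a formal positive charge.

On geometries from B3LYP-D3(BJ)/def2-SVP throughout: electronic energies in the gas phase, with barriers from the minimum at the reactant end of the path. At M06-2X/def2-TZVP this step's barrier is 64.4 kcal/mol, at ωB97M-V/def2-TZVP 64.6 kcal/mol: a move by +0.2 kcal/mol. For that change the class's median is -0.3 kcal/mol over 116 steps computed alike; eight of ten lie between -1.1 kcal/mol and +0.6 kcal/mol; this step lies inside that span. A small median move, -0.3 kcal/mol: what counts on a next step of this class computed alike is the allowance, 0.9 kcal/mol around the barrier at M06-2X/def2-TZVP with the median added: it held in eight of ten or more of these steps. This step's own sum, 64.1 kcal/mol, misses its barrier at ωB97M-V/def2-TZVP by 0.5 kcal/mol: within the allowance; without the median added the miss is 0.2 kcal/mol; this step is itself among the 116 steps counted.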